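Start with what sits at the reacting atoms in the drawing: `CCOC(=O)[C:8]1([S@@:1](C)=[O:4])CC[CH2:5]1>>CCOC(=O)[C:8]1=[CH:5]CC1.C[S:1][OH:4]`. As drawn, from left to right, this step is a sulfoxide syn elimination.

The reactant is built on a cyclobutane, a four-membered ring of carbon atoms. What does C8 carry? Besides its two ring bonds, it has an ethyl ester group and the sulfur S1, and S1 in turn bears a methyl group and the oxygen O4. You will find no hydrogen on C8. And what about its ring neighbour C5? That is a ring methylene, and we will call one of its two hydrogens H5.

Now look across the arrow, where you have two molecules. One is a cyclobutene that carries the ester group on C8. The other is methanesulfenic acid, in which S1 holds the methyl group and O4, and O4 holds the former H5.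

Which bonds are gone, and which are new? H5 passes from C5 to O4: H5-C5 breaks and H5-O4 forms. C8-S1 breaks as well, and that separates the sulfur with its methyl group and O4 from the ring. Between the two ring carbons, C5-C8 rises to a double bond, and in the departing group, S1-O4 drops to a single bond.

Both levels are run on one set of geometries, from B3LYP-D3(BJ)/def2-SVP; each reaction energy is taken between the separate, relaxed molecules of the two sides; the comparison is of electronic energies in the gas phase. From B3LYP-D3(BJ)/def2-SVP to B3LYP-D3(BJ)/def2-TZVP this step's reaction energy goes from 17.2 kcal/mol to 22.0 kcal/mol; that is a shift of +4.8 kcal/mol. Over 121 counted steps of this class, the median shift is +4.7 kcal/mol and eight of ten fall between +2.9 kcal/mol and +6.1 kcal/mol; not among those counted, this step lies inside that span. As to a further step of the class, the estimate of the reaction energy at B3LYP-D3(BJ)/def2-TZVP is the value at B3LYP-D3(BJ)/def2-SVP plus 4.7 kcal/mol, usually to within 1.8 kcal/mol, that span's farthest reach from its median; that margin is on the change of level alone. On this step: 17.2 kcal/mol plus 4.7 kcal/mol gives 21.9 kcal/mol; the calculation at B3LYP-D3(BJ)/def2-TZVP has 22.0 kcal/mol, a gap of 0.1 kcal/mol, inside the margin; without the median shift the two values lie 4.8 kcal/mol apart.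

How often such an estimate holds was counted on some computed cases of the class; for further cases it may hold less often.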